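Which bonds have to be made and broken in `C=C/[CH:1]=[N+:5](\C)[CH2-:7].C[C:3]#[C:6]C=O>>C=C[C@H:1]1[N:5](C)[CH2:7][C:3](C)=[C:6]1C=O`, and what does the calculation say about the energy of that step?

As drawn, from left to right, this step is a 1,3-dipolar cycloaddition of an azomethine ylide to an alkyne.

Two bonds form, C1-C6 and C7-C3, between atoms that are unconnected on the left. Nothing is broken outright: C1-N5 drops to a single bond, and C6-C3, a triple bond on the left, stands as a double bond on the right.

The left side holds two molecules. The ylide is neutral overall, with a positive formal charge on N5 and a negative formal charge on C7. N5 carries a methyl group and is bonded to both C1 and C7. C7 is a methylene end, and C1 bears one hydrogen and a vinyl group. The alkyne is a four-carbon aldehyde: C3 bears a methyl group and C6 bears the formyl group.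

The right side holds one neutral molecule, with a five-membered ring of N5, C1, C6, C3 and C7. Both formal charges are gone, N5 is an amine nitrogen, and C1 is a stereocentre, drawn with one definite configuration.

The two levels differ in how the energy is computed, not in the structures: the geometries are those of B3LYP-D3(BJ)/def2-SVP; the energies are electronic, in the gas phase; a reaction energy is the difference between the separate, relaxed molecules of the two sides. This step's reaction energy is -79.0 kcal/mol at M06-2X/def2-TZVP and -86.1 kcal/mol at ωB97M-V/def2-TZVP: a shift of -7.1 kcal/mol. In this class, with 482 steps counted, the median shift is -5.5 kcal/mol, with eight of ten between -6.7 kcal/mol and -4.3 kcal/mol; among those counted, this step lies under that span. On a further step of the class, take 5.5 kcal/mol off its reaction energy at M06-2X/def2-TZVP to estimate the one at ωB97M-V/def2-TZVP, allowing 1.2 kcal/mol (how far that span reaches from its median); the margin is on the shift between the two levels alone, not on how accurate either level is. This step by the rule: -79.0 kcal/mol less 5.5 kcal/mol comes to -84.5 kcal/mol; at ωB97M-V/def2-TZVP the calculation gives -86.1 kcal/mol, 1.6 kcal/mol away, outside the margin.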